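`CO[c:1]1[cH:6][cH:4]oc(=O)[cH:2]1.CS[C:7]#[C:5]C>>CO[C:1]1=[CH:6][C@H:4]2OC(=O)[C@@H:2]1[C:7](SC)=[C:5]2C`

`CO[c:1]1[cH:6][cH:4]oc(=O)[cH:2]1.C[C:5]#[C:7]C(F)(F)F>>CO[C:1]1=[CH:6][C@H:4]2OC(=O)[C@@H:2]1[C:7](C(F)(F)F)=[C:5]2C`

The two reactions drawn here belong to one class: read from left to right, each is a Diels-Alder reaction of a 2-pyrone with an alkyne.

The single change between the two structures is the group on C7: a methylthio group in the methylthio member, a trifluoromethyl group in the trifluoromethyl member. Both members start from the same pyrone, a six-membered ring of five carbons and one oxygen, with a carbonyl group on a ring carbon beside the ring oxygen and a methoxy group on the ring carbon across from the ring oxygen. That methoxy carbon is C1. It is joined to C2 by a double bond and to C6 by a single bond, and C6 is joined to C4 by a double bond; these four carbons make up the diene, with C2 and C4 as its ends. C2 stands next to the carbonyl carbon, and C4 next to the ring oxygen. The other partner in each member is an alkyne with the triple bond C7-C5, and C5 carries a methyl group. Two bonds form, C2-C7 and C4-C5, and no bond breaks. C7-C5 drops to a double bond, C2-C1 and C6-C4 each drop to a single bond, and C1-C6 rises to a double bond. The changed group sits directly on a reacting atom: C7, the alkyne carbon that bonds to C2. Each product is bicyclic, with C2 and C4 as bridgeheads linked by three bridges of two atoms each: C1-C6, C7-C5, and the lactone bridge of the ring oxygen and the carbonyl carbon.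

Each structure is the one optimised at B3LYP-D3(BJ)/def2-SVP, whatever the level of its energy; the kind of energy and the medium stay the same throughout: electronic energy, in the gas phase; the zero of both barriers is the separated molecules; gaps of 1.0 kcal/mol or less are left uncalled.

The methylthio member comes to a barrier of 22.1 kcal/mol at B3LYP-D3(BJ)/def2-SVP, the trifluoromethyl member to one of 19.7 kcal/mol; the gap is 2.4 kcal/mol, and the lower barrier is the trifluoromethyl member's.

The barriers at ωB97M-V/def2-TZVP are 28.0 kcal/mol for the methylthio member and 25.5 kcal/mol for the trifluoromethyl member: the two lie 2.5 kcal/mol apart, and the trifluoromethyl member has the lower barrier.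

With the change of level the methylthio member's barrier moves by +5.9 kcal/mol and the trifluoromethyl member's by +5.8 kcal/mol; the gap between the two, counted as the trifluoromethyl member's barrier less the methylthio member's, changes from -2.4 kcal/mol to -2.5 kcal/mol, by 0.1 kcal/mol.

Across 533 counted pairs of 315 reactions in this class, a single barrier moves by a median of 4.6 kcal/mol, the gap of a pair by a median of 0.6 kcal/mol, signs left aside; eight of ten gaps stay within 1.4 kcal/mol; 344 of the pairs have a gap that is called at B3LYP-D3(BJ)/def2-SVP: at ωB97M-V/def2-TZVP the order is kept in 251 of these, turned round in 14 and too close to call in 79; this pair is one of those counted.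

When a further pair of the class is taken up, what the gap is at B3LYP-D3(BJ)/def2-SVP serves as the estimate at ωB97M-V/def2-TZVP, and eight of ten stay within 1.4 kcal/mol of that; a single barrier is another matter: its median move, 4.6 kcal/mol, is at least twice the gap's, 0.6 kcal/mol; these numbers leave aside how near either level comes to the truth.

For this pair the gap's move is 0.1 kcal/mol: within the 1.4 kcal/mol that covers eight cases of ten; and the order stands: the lower barrier is the trifluoromethyl member's at B3LYP-D3(BJ)/def2-SVP and at ωB97M-V/def2-TZVP.

How often such an estimate holds was counted on some computed cases of the class; for further cases it may hold less often.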